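Which hydrogen shifts in this ylide, and what can I say about its barrier from two kinds of calculation?

Start from the drawing, `Brc1ccc([C:6]#[N+:7][CH-:10][C:4]2=[C:5]([CH3:2])CCC2)cc1>>Brc1ccc(/[CH:6]=[N:7]/[CH:10]=[C:4]2/CCC[C:5]2=[CH2:2])cc1`, and look at what sits on the reacting atoms. C6 carries a para-bromophenyl ring, and C5 carries the methyl carbon C2, which holds H2 and two further hydrogens.

As drawn, from left to right, this step is a [1,6] shift of hydrogen from a methyl group, cis to the dipole on the far carbon of the vinyl group, to the nitrile carbon of a C-vinyl nitrile ylide, giving a 2-azatriene.

Now read the reactant along its chain. C6 is triply bonded to N7, and N7 bears the formal positive charge. N7 is joined by a single bond to C10, a carbon with one hydrogen and the formal negative charge. C10 is attached to C4, and C4 is double-bonded to C5. These two neighbours belong to a five-membered ring, closed by three methylene groups. H2 stands on C2, and the atom that receives it is C6, at the far end of the chain C2, C5, C4, C10, N7, C6.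

Two bonds to hydrogen change: H2-C2 breaks and H2-C6 forms. In the same step, C2-C5 rises to a double bond, C5-C4 drops to a single bond, and C4-C10 rises to a double bond. The product carries no formal charges. What is new in it is a methylene end at C5, and C6 bearing the former H2 with a double bond to N7.

Both barriers are electronic energies in the gas phase, counted from the reactant at its lowest located minimum, on geometries from B3LYP-D3(BJ)/def2-SVP. This step's barrier is 18.5 kcal/mol at M06-2X/def2-TZVP and 17.6 kcal/mol at ωB97M-V/def2-TZVP: it moves by -0.9 kcal/mol. The median move among 166 steps of its class computed alike is -1.0 kcal/mol; between -1.5 kcal/mol and -0.7 kcal/mol fall eight of ten moves: this step lies inside that span. The barrier at ωB97M-V/def2-TZVP of a next step computed alike is estimated by its barrier at M06-2X/def2-TZVP with the class's median added, give or take 0.5 kcal/mol: in the class itself that held for eight of ten or more of the steps. Taken as it is, this step's barrier at M06-2X/def2-TZVP misses the one at ωB97M-V/def2-TZVP by 0.9 kcal/mol; with the median added the sum reads 17.5 kcal/mol and misses by 0.1 kcal/mol: within the allowance. This step is itself among the 166 steps counted.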